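Before any number is quoted, what do the drawn structures say? The reactant `NC(=O)[c:12]1[cH:6][cH:13][cH:3][c:7]([O:4][CH2:8][CH:11]=[CH2:2])[cH:5]1` is a benzene ring with two substituents. C7 bears the ether oxygen O4, and O4 carries an allyl group. In that group the methylene C8 is bonded to O4, the middle carbon C11 is bonded to C8, and the terminal methylene C2 is bonded to C11. C12 bears a primary amide group. Between C7 and C12 sits C5, which holds a hydrogen, so the reacting ring carbon has the ether carbon on one side and the amide-bearing carbon on the other.

The product is `NC(=O)[C:12]1=[CH:6][CH:13]=[CH:3][C:7](=[O:4])[C@@H:5]1[CH2:2][CH:11]=[CH2:8]`. What has to happen to get there? C5-C2 forms and O4-C8 breaks. C7-O4 rises to a double bond, and so does C8-C11, while C11-C2 drops to a single bond. C5 ends as a carbon with four single bonds, and the ring is drawn as a cyclohexadienone. At the saddle point six of the labelled atoms form a ring, in a chair shape.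

How high is the climb, and what does that question mean? One saddle point can carry several barriers, each correct in its own terms. The terms have to be fixed at the outset: the level is ωB97M-V/def2-TZVP//B3LYP-D3(BJ)/def2-SVP in the gas phase and the energies are given in electronic energy, unless something else is named; a barrier is counted from the reactant at its lowest located minimum.

In these terms the step has a barrier in electronic energy above the reactant at its lowest located minimum at ωB97M-V/def2-TZVP//B3LYP-D3(BJ)/def2-SVP in the gas phase that comes to 38.2 kcal/mol.

From where is this counted, and is there another starting point? Followed back from the saddle point, the path ends in a minimum of its own, and from there the calculation finds a barrier in electronic energy above the minimum at the reactant end of the path at ωB97M-V/def2-TZVP//B3LYP-D3(BJ)/def2-SVP in the gas phase that comes to 35.3 kcal/mol.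

What does the kind of energy do to the number? Zero-point energy is the vibrational energy that a molecule keeps even in its lowest vibrational state. With it included, going from electronic energy to electronic energy with zero-point energy at B3LYP-D3(BJ)/def2-SVP in the gas phase lowers the barrier, counted from the reactant at its lowest located minimum, by 1.3 kcal/mol. That leaves a barrier in electronic energy with zero-point energy above the reactant at its lowest located minimum at ωB97M-V/def2-TZVP//B3LYP-D3(BJ)/def2-SVP in the gas phase that comes to 36.9 kcal/mol.

And with the thermal terms? Here going from electronic energy to enthalpy at B3LYP-D3(BJ)/def2-SVP in the gas phase lowers the barrier, counted from the reactant at its lowest located minimum, by 1.7 kcal/mol. The optimised structures then yield a barrier in enthalpy above the reactant at its lowest located minimum at ωB97M-V/def2-TZVP//B3LYP-D3(BJ)/def2-SVP in the gas phase that comes to 36.5 kcal/mol.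

What of the free energy? As for that step, going from electronic energy to free energy (harmonic, 1 atm) at B3LYP-D3(BJ)/def2-SVP in the gas phase moves the barrier, counted from the reactant at its lowest located minimum, by 0.0 kcal/mol, which counts as about the same. Does the treatment of the low modes matter? With it changed, the result is a barrier in free energy (low modes after Grimme, 1 atm) above the reactant at its lowest located minimum at ωB97M-V/def2-TZVP//B3LYP-D3(BJ)/def2-SVP in the gas phase that comes to 37.6 kcal/mol. Does the standard state matter? Under the other standard state the step has a barrier in free energy (low modes after Grimme, 1 M) above the reactant at its lowest located minimum at ωB97M-V/def2-TZVP//B3LYP-D3(BJ)/def2-SVP in the gas phase that comes to 37.6 kcal/mol. The plain harmonic count is a barrier in free energy (harmonic, 1 atm) above the reactant at its lowest located minimum at ωB97M-V/def2-TZVP//B3LYP-D3(BJ)/def2-SVP in the gas phase that comes to 38.3 kcal/mol.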